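Bonds to make in `C[C:7](=[CH2:6])[C:8](F)=[CH2:5].N#Cc1cccc([CH:1]=[O:3])c1>>C[C:7]1=[C:8](F)[CH2:5][C@@H:1](c2cccc(C#N)c2)[O:3][CH2:6]1`: C5-C1 and C6-O3 form, and these are the two new bonds. The bonds around them change as well. C1-O3 drops to a single bond. C5-C8 drops to a single bond, and C7-C6 drops to a single bond. C8-C7 rises to a double bond. In the product as drawn, C1, O3, C6, C7, C8 and C5 make up a ring of six atoms, with the fluorine on C8, the methyl group on C7 and the benzene ring with its cyano group on C1.

As drawn, from left to right, this step is a hetero-Diels-Alder reaction of a diene with a heterodienophile.

The geometries come from B3LYP-D3(BJ)/def2-SVP in gas phase: the saddle point and the minima on both sides were optimised there, and every other level is a single point on those structures. At the saddle point the reacting atoms form a ring of six atoms, and the transition state is exo. Open for me: how high is this saddle point at each level? How far from the geometry's own level does each of the others land? What does the reaction energy read at each one?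

Convention for these notes: unless the sentence names something else, read every energy as electronic energy at B3LYP-D3(BJ)/def2-SVP in the gas phase and every barrier as measured from the separated molecules.

Starting at the geometry's own level, the calculation has a barrier of 19.9 kcal/mol at B3LYP-D3(BJ)/def2-SVP in the gas phase, in electronic energy, above the separated molecules. Next, the same functional with another basis set comes to a barrier of 23.4 kcal/mol at B3LYP-D3(BJ)/def2-TZVP//B3LYP-D3(BJ)/def2-SVP in the gas phase, in electronic energy, above the separated molecules. The single point after that yields a barrier of 26.9 kcal/mol at B3LYP/6-31G(d)//B3LYP-D3(BJ)/def2-SVP in the gas phase, in electronic energy, above the separated molecules. Two further levels remain. One of them yields a barrier of 22.3 kcal/mol at M06-2X/6-31G(d)//B3LYP-D3(BJ)/def2-SVP in the gas phase, in electronic energy, above the separated molecules. The other gives a barrier of 23.2 kcal/mol at ωB97X-D/def2-SVP//B3LYP-D3(BJ)/def2-SVP in the gas phase, in electronic energy, above the separated molecules.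

Now the reaction energies, in the same order. The step as drawn starts with a -24.7 kcal/mol reaction energy at B3LYP-D3(BJ)/def2-SVP in the gas phase, in electronic energy, between the separate, relaxed molecules of the two sides. The second entry in my list is a -18.3 kcal/mol reaction energy at B3LYP-D3(BJ)/def2-TZVP//B3LYP-D3(BJ)/def2-SVP in the gas phase, in electronic energy, between the separate, relaxed molecules of the two sides. The third is a -18.2 kcal/mol reaction energy at B3LYP/6-31G(d)//B3LYP-D3(BJ)/def2-SVP in the gas phase, in electronic energy, between the separate, relaxed molecules of the two sides. The fourth is a -30.7 kcal/mol reaction energy at M06-2X/6-31G(d)//B3LYP-D3(BJ)/def2-SVP in the gas phase, in electronic energy, between the separate, relaxed molecules of the two sides. The list closes with a -30.9 kcal/mol reaction energy at ωB97X-D/def2-SVP//B3LYP-D3(BJ)/def2-SVP in the gas phase, in electronic energy, between the separate, relaxed molecules of the two sides.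

Back to the barrier, one pair of levels at a time. For the first pair, set against B3LYP-D3(BJ)/def2-SVP, B3LYP-D3(BJ)/def2-TZVP//B3LYP-D3(BJ)/def2-SVP raises the barrier, counted from the separated molecules, by 3.5 kcal/mol; both barriers are in electronic energy in the gas phase. For the second pair, set against B3LYP-D3(BJ)/def2-SVP, B3LYP/6-31G(d)//B3LYP-D3(BJ)/def2-SVP raises the barrier, counted from the separated molecules, by 7.0 kcal/mol; both barriers are in electronic energy in the gas phase. For the third pair, set against B3LYP-D3(BJ)/def2-SVP, M06-2X/6-31G(d)//B3LYP-D3(BJ)/def2-SVP raises the barrier, counted from the separated molecules, by 2.4 kcal/mol; both barriers are in electronic energy in the gas phase. For the final pair, set against B3LYP-D3(BJ)/def2-SVP, ωB97X-D/def2-SVP//B3LYP-D3(BJ)/def2-SVP raises the barrier, counted from the separated molecules, by 3.3 kcal/mol; both barriers are in electronic energy in the gas phase. Outside that comparison, ωB97M-V/def2-TZVP, which benchmarks usually find more accurate, gives this step a barrier of 25.5 kcal/mol and a reaction energy of -25.9 kcal/mol on the same geometries.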